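The forecaster could see the structures, the bonds that change, the level and the medium, and it could see no number of the calculation. The drawing is `[CH2:9]=[CH:6][CH:3]=[CH2:1].[CH2:8]=[S:5]>>[CH2:9]1[CH:6]=[CH:3][CH2:1][S:5][CH2:8]1`. The step drawn here, read from left to right, is a hetero-Diels-Alder reaction of a diene with a thiocarbonyl compound. Partner A is `[CH2:9]=[CH:6][CH:3]=[CH2:1]`, which bears C1, C3, C6 and C9, and partner B is `[CH2:8]=[S:5]`, which bears S5 and C8.

What changes in the drawing? Two bonds form, C9-C8 and C1-S5. C6-C3 rises to a double bond. C9-C6 and C3-C1 drop to single bonds, and C8-S5 drops to a single bond. The product is a six-membered ring with one sulfur atom and one carbon-carbon double bond.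

What should the barrier be, from the structures alone? The forecaster reasoned that a long and polarizable carbon-sulfur pi bond would make a very reactive partner. It expected a low barrier from that weak pi bond and its small orbital gap. It also expected a strongly exothermic step, with weak pi bonds traded for sigma bonds.

Where should the transition state sit on the path? The forecaster concluded that a low barrier and a large release of energy should put it early.

How long should the forming bonds be there? The forecaster reasoned that the larger sulfur atom would keep C1-S5 long. It expected more of the empty orbital on the thiocarbonyl carbon and a shorter C9-C8 distance.

The calculation can now speak to these distances, beginning with C9-C8. The optimised structure has a C9-C8 distance of 2.32 Å at the transition state, and the forecast of 2.30 Å for C9-C8 is 0.02 Å shorter than the calculated value and counts as a hit. The finished ring has a C9-C8 distance of 1.53 Å at the product end of the path.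

The sulfur side is the next question. For this contact the calculation has a C1-S5 distance of 2.58 Å at the transition state. The forecast of 2.55 Å for C1-S5 is 0.03 Å shorter than the calculated value and counts as a hit. In the finished ring stands a C1-S5 distance of 1.83 Å at the product end of the path.

How much energy is at stake in the step? The level is PBE0-D3(BJ)/def2-TZVP//B3LYP-D3(BJ)/def2-SVP in the gas phase and the energies are given in electronic energy, unless something else is named; a barrier is counted from the separated molecules. Across the drawn step the calculation gives a -53.0 kcal/mol reaction energy in electronic energy between the separate, relaxed molecules of the two sides at PBE0-D3(BJ)/def2-TZVP//B3LYP-D3(BJ)/def2-SVP in the gas phase.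

How high is the climb to the transition state? Two starting points are in use. One figure is a barrier in electronic energy above the complex of the two partners at PBE0-D3(BJ)/def2-TZVP//B3LYP-D3(BJ)/def2-SVP in the gas phase that comes to 1.6 kcal/mol. The other is a barrier in electronic energy above the separated molecules at PBE0-D3(BJ)/def2-TZVP//B3LYP-D3(BJ)/def2-SVP in the gas phase that comes to 1.2 kcal/mol. The blind forecast of 9.0 kcal/mol for the barrier in electronic energy above the separated molecules at PBE0-D3(BJ)/def2-TZVP//B3LYP-D3(BJ)/def2-SVP in the gas phase lies 7.8 kcal/mol over the calculated value.

What does reaching the transition state cost each partner? The electronic distortion energy of partner B at B3LYP-D3(BJ)/def2-SVP in the gas phase, 3.3 kcal/mol, is smaller than that of partner A, 11.7 kcal/mol. Beside these stands an electronic interaction energy of -13.6 kcal/mol between the two distorted partners at the transition state at B3LYP-D3(BJ)/def2-SVP in the gas phase.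

Which way does charge run between the partners? The frontier orbitals open this question: the gap from the HOMO of partner A to the LUMO of partner B at B3LYP-D3(BJ)/def2-SVP, 4.0 eV, is smaller than the gap from the HOMO of partner B to the LUMO of partner A at B3LYP-D3(BJ)/def2-SVP, 5.2 eV. By bond order is meant the Wiberg bond order in the IAO basis, by charge the IAO charge, at B3LYP-D3(BJ)/def2-SVP. Partner A has given up 0.14 e of charge at the transition state, and partner B has taken up 0.14 e of charge at the transition state. On S5 the calculation has a charge of 0.01 e on S5 at the reactant end of the path and then a charge of -0.04 e on S5 at the transition state. C8 carries a charge of -0.34 e on C8 at the reactant end of the path and then a charge of -0.37 e on C8 at the transition state.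

How far have the bonds come at the transition state? Among the drawn double bonds, the structure shows a bond order of 1.59 for C9-C6, a bond order of 1.61 for C3-C1 and a bond order of 1.63 for C8-S5. The bond between the two inner carbons, C6-C3, stands at a bond order of 1.29 for C6-C3. For the two new bonds, the bond order of C9-C8 at the transition state, 0.31, and that of C1-S5, 0.28, are about the same. C9-C8 has made 27% of its change in bond order at the transition state, and C1-S5 has made 24% of its change in bond order. C9-C8 and C1-S5 are about equally far along at the transition state, with a synchronicity of 0.94 at the transition state. The path has a single stage. On average the two forming bonds stand at 25% of their change in bond order at the transition state. The blind forecast that the transition state would be early holds: the saddle point is early.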